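How far along its path does the saddle point of this step lie, and where does that stand among the steps of its class?

The ring of atoms in which the bonds change comes from the reaction as drawn, `C=CC[N+:5](=[CH2:7])[O-:1].CC(=O)N[CH:3]=[CH2:9]>>C=CC[N:5]1[CH2:7][CH2:9][C@@H:3](NC(C)=O)[O:1]1`: at the saddle point O1, N5, C7, C9 and C3 form a ring of five atoms, and its shape is exo. The nitrone `C=CC[N+:5](=[CH2:7])[O-:1]` brings three of these atoms, O1, N5 and C7, in a row. N5 carries the formal positive charge and is double-bonded to C7, a methylene end, while O1 is singly bonded to N5 and carries the formal negative charge. The alkene `[CH2:9]=[CH:3]NC(C)=O` brings the other two, C3 and C9, joined by a double bond. The product is `C=CCN1CC[C@@H](NC(C)=O)O1`. The step drawn here, read from left to right, is a 1,3-dipolar cycloaddition of a nitrone to an alkene.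

Two bonds form in this step, and each joins one partner to the other. C7-C9 forms between the methylene end of the nitrone and the methylene end of the alkene. O1-C3 forms between the negatively charged oxygen and the alkene carbon that bears the amide nitrogen. C7-N5 drops to a single bond, and the product is drawn neutral at N5 and O1. C9-C3 drops to a single bond. N5-O1 is drawn as a single bond on both sides of the reaction.

The reacting atoms also carry groups. N5 bears an allyl group, whose own double bond stands outside the five reacting atoms and is drawn unchanged in the product. C7 bears two hydrogens, and C9 bears two hydrogens. C3 bears one hydrogen and the nitrogen of an acetamide group; that nitrogen has its own hydrogen, and the carbonyl carbon of the group carries a methyl group. O1 is bonded to N5 alone in the nitrone. In the product, C3 is a stereocentre as drawn, with O1, C9, the amide nitrogen and a hydrogen on it, and N5 has C7, O1 and the allyl group on it.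

How far a bond has come means the share that it has made of its change in Wiberg bond order between the path's two ends; energies are electronic, at B3LYP-D3(BJ)/def2-SVP, in the gas phase, counted from the complex of the two partners. The step has a barrier of 16.7 kcal/mol and a reaction energy of -19.3 kcal/mol. The saddle point in numbers: C7-C9 2.10 Å (bond order 0.43) and O1-C3 2.24 Å (bond order 0.27). The 415 steps of its class, computed alike, have a median of 39% for how far the two forming bonds have come at the saddle point, and eight of ten lie between 30% and 42%; here it is 37% on the mean: this step lies inside that span. Of these steps the half with a reaction energy of -20.9 kcal/mol or under has its saddle points at a median of 37%, the other half at 41%: in this class the bonds have come less far at the saddle points of the more downhill steps; this step is of the less downhill half. Beside two other classes computed alike, from the most downhill on, each with its median reaction energy and the median of how far the bonds have come at its saddle points: 258 steps of the kind a 1,3-dipolar cycloaddition of an azomethine ylide to an alkene: -43.0 kcal/mol, 27%; this step's own class, 415 steps: -20.9 kcal/mol, 39%; 90 steps of the kind a retro-Diels-Alder loss of an alkyne from a 7-oxanorbornadiene to a furan: +11.2 kcal/mol, 60%. Within 9 points of the median of this step's class: there lie eight of ten or more of its steps, and so much a next step of the class has to allow for; less far the more downhill that next step is.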